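Here is what the forecaster saw, and what you see now: `O[C:5]1(O)[N:7]=[C:2]1[CH3:4]>>O[C:5](O)=[N:7][CH:2]=[CH2:4]`. The forecaster thought of a small ring that should open while a hydrogen shifts.

What can you read off the drawing? The reactant holds a three-membered ring. Its atoms are C5, N7 and C2. C5 carries two hydroxyl groups, C2 carries the methyl carbon C4, and C2-N7 is drawn as a double bond. Now follow the atoms across the arrow. C5-C2 breaks and the ring is lost. H4 leaves C4, and the new bond C2-H4 forms. C2-C4 rises to a double bond, C5-N7 rises to a double bond, and C2-N7 drops to a single bond.

How hard should all that be? The forecaster reasoned that opening the ring would help, and that lone-pair donation from the two hydroxyl groups would help as well. The hydrogen would have to move between two adjacent carbons, and that tight three-centred arrangement should be costly. The forecaster concluded that the barrier should stand below that of the same kind of shift in a system without the ring.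

And the geometry at the top? H4 should pass over the C2-C4 bond and bridge it while that bond acquires double-bond character. At the saddle point H4 should sit between C4 and C2, with C2-H4 slightly shorter than C4-H4. The forecaster pictured that saddle point as central, resembling neither end of the path.

So what does the calculation say? What follows is electronic energy at ωB97M-V/def2-TZVP on geometries from B3LYP-D3(BJ)/def2-SVP in the gas phase wherever nothing else is named, with each barrier counted from the minimum at the reactant end of the path. How high is the climb? The calculation gives a barrier in electronic energy above the minimum at the reactant end of the path at ωB97M-V/def2-TZVP//B3LYP-D3(BJ)/def2-SVP in the gas phase that comes to 85.8 kcal/mol. The blind forecast of 41.0 kcal/mol for the barrier in electronic energy above the minimum at the reactant end of the path at ωB97M-V/def2-TZVP//B3LYP-D3(BJ)/def2-SVP in the gas phase was 44.8 kcal/mol too low. Next comes a -23.0 kcal/mol reaction energy in electronic energy between the minima at the two ends of the path at ωB97M-V/def2-TZVP//B3LYP-D3(BJ)/def2-SVP in the gas phase.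

Now the hydrogen in flight. Look at the bond it leaves, and you read a C4-H4 distance of 1.10 Å at the reactant end of the path, then a C4-H4 distance of 1.58 Å at the transition state. The forecast of 1.40 Å for C4-H4 was 0.18 Å too short. Where does H4 arrive? The optimised structures have a C2-H4 distance of 1.10 Å at the product end of the path, then a C2-H4 distance of 1.19 Å at the transition state. The forecast of 1.32 Å for C2-H4 was 0.13 Å too long. And the ring bond? For that one you read a C5-C2 distance of 1.43 Å at the reactant end of the path, then a C5-C2 distance of 1.50 Å at the transition state.

What moves in the saddle point itself? The structure has a single imaginary frequency of 1184i cm-1. C4-H4 makes up 80% of the stretching of the three forming and breaking bonds in the imaginary mode, C2-H4 makes up 14% of the stretching of the three forming and breaking bonds in the imaginary mode, and C5-C2 makes up 6% of the stretching of the three forming and breaking bonds in the imaginary mode.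

You need one definition before going on: bond orders are Wiberg bond orders in the IAO basis and charges are IAO charges, at B3LYP-D3(BJ)/def2-SVP. Where does the charge sit? On the carbon that gives up the hydrogen you find a charge of -0.42 e on C4 at the reactant end of the path, then a charge of -0.27 e on C4 at the transition state. The carbon that receives it has a charge of 0.14 e on C2 at the reactant end of the path, then a charge of -0.05 e on C2 at the transition state. The travelling atom itself has a charge of 0.17 e on H4 at the reactant end of the path, then a charge of 0.26 e on H4 at the transition state.

What about the bonds at the top of the climb? The calculation shows C2-H4 with a bond order of 0.60, C4-H4 with a bond order of 0.26 and C5-C2 with a bond order of 0.80. Beside them stand C2-C4 with a bond order of 1.25, C2-N7 with a bond order of 1.18 and C5-N7 with a bond order of 1.10.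

How far has each one come? C4-H4 stands at 72% of its change in bond order, and C2-H4 stands at 64% of its change in bond order. C5-C2 stands at 18% of its change in bond order. Set the ring bond against the shift: at the transition state, C5-C2 is less advanced than C4-H4. On average the three forming and breaking bonds stand at 51% of their change in bond order at the transition state, with a synchronicity of 0.68 at the transition state. The path has a single stage. The blind forecast that the transition state would be central holds: the saddle point is central.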